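`C[N:7]1[C:4](=[O:3])[C:9](=O)[C:6](Cl)=[C:2]1c1ccccc1F>>C/[N:7]=[C:2](\c1ccccc1F)[C:6](Cl)=[C:9]=O.[C-:4]#[O+:3]`

`C[N:7]1[C:4](=[O:3])[C:9](=O)[C:6](Cl)=[C:2]1c1c(F)c(F)c(F)c(F)c1F>>C/[N:7]=[C:2](\c1c(F)c(F)c(F)c(F)c1F)[C:6](Cl)=[C:9]=O.[C-:4]#[O+:3]`

One class holds both reactions shown: taken from left to right as drawn, either one is a loss of carbon monoxide from a pyrrole-2,3-dione to an imidoylketene.

Same in both the 2-fluorophenyl member and the pentafluorophenyl member: one molecule on the left-hand side, a five-membered ring of one nitrogen and four carbons, and two molecules on the right-hand side. On the left, N7 carries a methyl group and is bonded to C4 and C2 in the ring. C4 and C9 are adjacent carbonyl carbons, with O3 the oxygen on C4. C6 carries the chlorine and is double-bonded to C2. On the right, C4 and O3 stand alone as carbon monoxide, and the other molecule is an open chain running from N7 through C2 and C6 to C9. Gone from the left-hand side are N7-C4 and C4-C9, and with them the ring. New on the right-hand side: N7-C2 and C9-C6 are double bonds, and C4-O3 is a triple bond. C6-C2 drops to a single bond.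

The one group that changes is the aryl group on C2: one fluorine on the ring in the 2-fluorophenyl member, five in the pentafluorophenyl member. It sits on C2 on both sides, directly on an atom whose bonds change, N7-C2 and C6-C2. C2 is also next to N7, one end of the broken N7-C4. The fluorines stand further off, out on the aryl ring. On the right-hand side the group belongs to the open chain, and carbon monoxide has no part of it.

Reaction energies are ranked with their signs, the more negative being the lower, and not ranked at 1.0 kcal/mol or less apart; for both members the reaction energy is taken between the separate, relaxed molecules of the two sides, right-hand side less left-hand side; reactants and products keep their gas-phase structures, and the solvent model is applied to these in a single-point calculation; neither the kind of energy nor the level changes: each number is an electronic reaction energy at B3LYP-D3(BJ)/def2-SVP.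

For the reaction energy in the gas phase the calculation returns 46.3 kcal/mol for the 2-fluorophenyl member and 43.8 kcal/mol for the pentafluorophenyl member; the difference comes to 2.5 kcal/mol, and the lower value belongs to the pentafluorophenyl member.

In a conductor-like polarizable continuum model of acetonitrile, 50.8 kcal/mol is computed as the reaction energy of the 2-fluorophenyl member, 48.3 kcal/mol as that of the pentafluorophenyl member; the pentafluorophenyl member's reaction energy is the lower of the two, by 2.5 kcal/mol.

The difference, the pentafluorophenyl member's reaction energy less the 2-fluorophenyl member's, is itself a reaction energy: that of a formal exchange, the pentafluorophenyl member's reaction run forwards and the 2-fluorophenyl member's run backwards.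

Between the gas phase and the conductor-like model of acetonitrile the shifts in reaction energy are +4.5 kcal/mol for the 2-fluorophenyl member, +4.5 kcal/mol for the pentafluorophenyl member: the difference stays at -2.5 kcal/mol, the same to the tenth.

For this class the count runs over 202 pairs, which draw on 139 reactions: the median sizes are 4.5 kcal/mol for the shift of a reaction energy and 0.7 kcal/mol for the change of a difference; in eight pairs out of ten the change stays at 1.6 kcal/mol or less; a lower member can be named in the gas phase in 150 pairs: in the conductor-like model of acetonitrile the same member is lower in 135, the other in none, and the call is too close in 15; that count includes this pair.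

In the case of one more pair from this class, the difference in the conductor-like model of acetonitrile can be put equal to the one in the gas phase, a rule that is off by 1.6 kcal/mol or less eight times out of ten; the lower member stays the lower in 135 of 150 pairs that can be ranked; for a single reaction energy the median shift is 4.5 kcal/mol, two times the difference's 0.7 kcal/mol or more; the accuracy of the continuum model is not what these counts test.

In this pair the difference is the same to the tenth at both settings, within the rule's 1.6 kcal/mol; the ranking is the same both times: the pentafluorophenyl member lies lower in the gas phase and in the conductor-like model of acetonitrile.

How often such an estimate holds was counted on some computed cases of the class; for further cases it may hold less often.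

The gas-phase reaction energies are better taken from ωB97M-V/def2-TZVP, which on the same geometries gives +36.0 kcal/mol for the 2-fluorophenyl member and +33.5 kcal/mol for the pentafluorophenyl member.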